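Start with the groups at the reacting atoms, straight off the drawing: `C/[N:3]=[N+:8](\C)[N-:2]c1ccccc1F.Br[C:9]#[CH:1]>>C[N:3]1[N:8](C)[N:2](c2ccccc2F)[C:9](Br)=[CH:1]1`. As drawn, from left to right, this step is a 1,3-dipolar cycloaddition of an azimine to an alkyne.

The azimine `C/[N:3]=[N+:8](\C)[N-:2]c1ccccc1F` is a chain of three nitrogens, N3, N8 and N2. End atom N3 carries a methyl group. Middle atom N8 carries a second methyl group and the formal positive charge. The other end atom, N2, carries the formal negative charge and an ortho-fluorophenyl group. N3-N8 is drawn as a double bond. The alkyne `Br[C:9]#[CH:1]` has just two carbons, joined by the triple bond C1-C9: C9 carries the bromine, C1 a hydrogen. Both partners have two different ends, then: methyl against aryl on the nitrogen chain, bromine against hydrogen on the alkyne. The drawing pairs them one way. The product `C[N:3]1[N:8](C)[N:2](c2ccccc2F)[C:9](Br)=[CH:1]1` is a single neutral molecule built on a ring of five atoms: N3, N8, N2, C9 and C1. Two bonds are new on this side. N3-C1 forms between the methyl-bearing nitrogen and the hydrogen-bearing carbon. N2-C9 forms between the aryl-bearing nitrogen and the bromine-bearing carbon. As drawn, no atom leaves and no connection between atoms is gone. N3-N8 drops to a single bond, C1-C9 is drawn as a double bond on the product side, and the formal charges on N8 and N2 are gone from the drawing.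

Everything here is at B3LYP-D3(BJ)/def2-SVP in the gas phase, the geometries and harmonic frequencies too; a reaction energy here is the product side's energy less the reactant side's, taken between the separate, relaxed molecules of the two sides; throughout this class two molecules become one. For this step the calculation gives a reaction energy of -59.3 kcal/mol in electronic energy and of -55.7 kcal/mol with zero-point energy: its correction is +3.6 kcal/mol. Joining two molecules into one turns part of their free motion into vibrations; each vibration holds zero-point energy even at absolute zero, and the product side carries more of that energy. Class aside, over 22,029 computed steps in which two molecules become one, none larger than 28 non-hydrogen atoms, around a median of +4.5 kcal/mol, four in five of the corrections lie from +3.4 kcal/mol to +5.6 kcal/mol; for a step whose class is not counted, that gives: electronic reaction energy plus 4.5 kcal/mol, margin 1.1 kcal/mol. That margin comes from the classes counted, most of them cycloadditions, and holds less often outside them. Counting this class alone, 413 steps give a median correction of +4.1 kcal/mol, four in five between +3.6 kcal/mol and +4.5 kcal/mol; this step's own correction lies at the lower end of that range. Knowing the class sharpens the estimate: add 4.1 kcal/mol to the electronic reaction energy of a further step to reach the one with zero-point energy, margin 0.5 kcal/mol, that range's farthest reach from its median; a margin here is on the correction alone, not on the reaction energy's own accuracy. For this step the count of molecules alone leads to -54.8 kcal/mol, the calculation to -55.7 kcal/mol: a gap of 0.9 kcal/mol, inside the count's margin of 1.1 kcal/mol. Worked with the class's median, -59.3 kcal/mol plus 4.1 kcal/mol comes to -55.2 kcal/mol, 0.5 kcal/mol from the computed -55.7 kcal/mol, inside the class's margin of 0.5 kcal/mol; here the class's rule comes nearer.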